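Let us put the ring on the board and read it as drawn. The reactant `F[C@@H:2]1[CH:6]=[CH:1][CH:4]=[CH:7]1` is a five-membered carbon ring. C2 is the one saturated carbon: it carries the fluorine and the hydrogen H2, and its ring neighbours are C6 and C7. Each of these neighbours is one end of a double bond, C6 to C1 on one side and C7 to C4 on the other, and C1-C4 is the single bond that links the two.

In the product `F[C:2]1=[CH:6][CH:1]=[CH:4][CH2:7]1` the hydrogen sits on the neighbouring carbon. H2-C2 breaks and H2-C7 forms. C7 becomes the saturated ring carbon, now bearing two hydrogens, and the fluorine, which stays on C2 throughout, ends up on a carbon of a double bond. The double bonds move round the ring in the same step. C2-C6 rises to a double bond, and C6-C1 drops to a single bond. C1-C4 rises to a double bond, and C4-C7 drops to a single bond. So we count two bonds to hydrogen and four ring bonds that change, with one molecule on each side of the arrow.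

What do we want to know now? How high is the climb for moving H2 from C2 to C7, and where does the product lie against the reactant? And how much does each number move when we keep the geometries and change the level? Before any energy goes on the board, we fix our convention: what follows is electronic energy at B3LYP-D3(BJ)/def2-SVP in the gas phase wherever nothing else is named, with each barrier counted from the reactant at its lowest located minimum.

For the hydrogen shift the calculation gives a 25.5 kcal/mol barrier in electronic energy above the reactant at its lowest located minimum at B3LYP-D3(BJ)/def2-SVP in the gas phase. For the balance between the two isomers it gives a -7.0 kcal/mol reaction energy in electronic energy between the separate, relaxed molecules of the two sides at B3LYP-D3(BJ)/def2-SVP in the gas phase.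

Now we go through the other levels by name. We begin with the one that shares its functional with the geometry's own level, where the calculation gives a 28.3 kcal/mol barrier in electronic energy above the reactant at its lowest located minimum at B3LYP/6-31G(d)//B3LYP-D3(BJ)/def2-SVP in the gas phase. Set against our starting number, in electronic energy in the gas phase, the change from B3LYP-D3(BJ)/def2-SVP to B3LYP/6-31G(d)//B3LYP-D3(BJ)/def2-SVP raises the barrier, counted from the reactant at its lowest located minimum, by 2.8 kcal/mol. The two isomers are separated there by a -6.8 kcal/mol reaction energy in electronic energy between the separate, relaxed molecules of the two sides at B3LYP/6-31G(d)//B3LYP-D3(BJ)/def2-SVP in the gas phase.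

Next we keep the basis set of the geometry and change the functional, and the calculation gives a 25.0 kcal/mol barrier in electronic energy above the reactant at its lowest located minimum at ωB97X-D/def2-SVP//B3LYP-D3(BJ)/def2-SVP in the gas phase. As for the shift, in electronic energy in the gas phase, the change from B3LYP-D3(BJ)/def2-SVP to ωB97X-D/def2-SVP//B3LYP-D3(BJ)/def2-SVP moves the barrier, counted from the reactant at its lowest located minimum, by 0.5 kcal/mol, which counts as about the same. Alongside it the calculation gives a -7.3 kcal/mol reaction energy in electronic energy between the separate, relaxed molecules of the two sides at ωB97X-D/def2-SVP//B3LYP-D3(BJ)/def2-SVP in the gas phase.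

At the remaining level both parts of the name are new, and the calculation gives a 26.6 kcal/mol barrier in electronic energy above the reactant at its lowest located minimum at M06-2X/6-311+G(d,p)//B3LYP-D3(BJ)/def2-SVP in the gas phase. Against the geometry's own level, in electronic energy in the gas phase, the change from B3LYP-D3(BJ)/def2-SVP to M06-2X/6-311+G(d,p)//B3LYP-D3(BJ)/def2-SVP raises the barrier, counted from the reactant at its lowest located minimum, by 1.1 kcal/mol. For the two isomers the calculation gives a -5.1 kcal/mol reaction energy in electronic energy between the separate, relaxed molecules of the two sides at M06-2X/6-311+G(d,p)//B3LYP-D3(BJ)/def2-SVP in the gas phase.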